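A forecaster was shown the structures, the bonds that change, the level, the medium and the question asked, and saw no number of the calculation. The drawn reaction is `COC(=O)[C:8]#[N+:2][N-:5]C.COC[C:4]#[CH:1]>>COC[c:4]1[n:5](C)[n:2][c:8](C(=O)OC)[cH:1]1`. As drawn, from left to right, this step is a 1,3-dipolar cycloaddition of a nitrile imine to an alkyne. Partner A is `C[N-:5][N+:2]#[C:8]C(=O)OC`, which bears N2, N5 and C8, and partner B is `[CH:1]#[C:4]COC`, which bears C1 and C4. Partner A carries the ester group on C8 and a methyl group on N5, with N2 between them. Partner B ends in C1, which bears hydrogen, and its other alkyne carbon, C4, carries the methoxymethyl group. Two bonds must form, C8-C1 and N5-C4, and the drawn product is a ring of five atoms. The question for anyone reading these drawings is how the two ends of partner A meet the two ends of partner B.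

The forecaster reasoned that the ester group should make C8 the more electrophilic end of partner A. It thought that the methyl group should leave N5 somewhat richer in electrons. Terminal C1 should be the more accessible alkyne carbon, and the methoxymethyl group should perturb C4 only weakly. From this pairing one would expect a transition state with C8-C1 shorter than N5-C4. Since the step should be strongly exothermic, the transition state should stand early, with both forming bonds still long. The forecaster reasoned that partner A should be a reactive dipole and that partner B should offer little resistance; it inferred its figure for the barrier from these two points.

The geometry of the saddle point comes first. The optimised structure has a C8-C1 distance of 2.31 Å at the transition state; the forecast of 2.20 Å for C8-C1 came out 0.11 Å too short, which counts as a hit. On the nitrogen side, the same structure has an N5-C4 distance of 2.53 Å; the forecast of 2.42 Å for N5-C4 came out 0.11 Å too short, which counts as a hit. The closed ring has a C8-C1 distance of 1.42 Å at the product end of the path and an N5-C4 distance of 1.37 Å.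

The next question is how far the bonds have changed. The bond orders are of Wiberg's kind, in the IAO basis and the charges are IAO charges, at B3LYP-D3(BJ)/def2-SVP. The saddle point carries a bond order of 0.21 for C8-C1 at the transition state and a bond order of 0.14 for N5-C4. Among the bonds present from the start, it has a bond order of 1.56 for N2-N5, a bond order of 1.97 for C8-N2 and a bond order of 2.67 for C1-C4. Along the path the bonds change in one stage, and the saddle point has a synchronicity of 0.81 at the transition state. The two forming bonds have made 13% of their change in bond order on average at the transition state. The blind forecast that the transition state would be early holds: the transition state is early.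

Energies come next. Unless something else is named, barriers are counted from the separated molecules and given in enthalpy, in the gas phase, at ωB97M-V/def2-TZVP//B3LYP-D3(BJ)/def2-SVP. For the whole step the calculation gives a -114.0 kcal/mol reaction energy in enthalpy between the separate, relaxed molecules of the two sides at ωB97M-V/def2-TZVP//B3LYP-D3(BJ)/def2-SVP in the gas phase. The frontier orbitals of the separate partners set the stage: partner A has the HOMO of partner A at -6.5 eV at B3LYP-D3(BJ)/def2-SVP and the LUMO of partner A at -1.2 eV at B3LYP-D3(BJ)/def2-SVP. Partner B has the HOMO of partner B at -7.4 eV at B3LYP-D3(BJ)/def2-SVP and the LUMO of partner B at 0.6 eV at B3LYP-D3(BJ)/def2-SVP. The gap from the HOMO of partner B to the LUMO of partner A at B3LYP-D3(BJ)/def2-SVP, 6.1 eV, is smaller than the gap from the HOMO of partner A to the LUMO of partner B at B3LYP-D3(BJ)/def2-SVP, 7.1 eV.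

What it costs to bring each partner into its saddle-point shape is the following matter. The electronic distortion energy of partner A at B3LYP-D3(BJ)/def2-SVP in the gas phase, 10.1 kcal/mol, is larger than that of partner B, 3.5 kcal/mol. Opposite these costs stands an electronic interaction energy of -13.6 kcal/mol between the two distorted partners at the transition state at B3LYP-D3(BJ)/def2-SVP in the gas phase.

The barrier itself closes the account. On the geometries optimised at B3LYP-D3(BJ)/def2-SVP, the saddle point's and those of the minima on both sides, the barrier in enthalpy above the separated molecules in the gas phase comes to 5.5 kcal/mol at M06-2X/6-311+G(d,p), 3.4 kcal/mol at M06-2X/6-31G(d), 3.8 kcal/mol at ωB97X-D/def2-SVP and 6.1 kcal/mol at ωB97M-V/def2-TZVP. The blind forecast of 12.0 kcal/mol for the barrier in enthalpy above the separated molecules at ωB97M-V/def2-TZVP//B3LYP-D3(BJ)/def2-SVP in the gas phase came out 5.9 kcal/mol too high.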